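`COC(=O)[N-:9][N+:2](C)=[CH2:4].Cl[C:6]#[CH:5]>>COC(=O)[N:9]1[N:2](C)[CH2:4][CH:5]=[C:6]1Cl`

`COC(=O)[N-:9][N+:2](C)=[CH2:4].Br[C:6]#[CH:5]>>COC(=O)[N:9]1[N:2](C)[CH2:4][CH:5]=[C:6]1Br`

Taken from left to right as drawn, each of the two reactions is a 1,3-dipolar cycloaddition of an azomethine imine to an alkyne.

One group separates the two reactions: the group on C6 is a chlorine atom in the chloro member and a bromine atom in the bromo member. The left-hand side of each reaction holds two molecules. The first, the same in both members, is the azomethine imine: N2 bears a methyl group and a formal positive charge and is double-bonded to the methylene carbon C4, and N9 bears the ester group and a formal negative charge. The second is the alkyne, in which C5 bears a hydrogen atom and is triple-bonded to C6. The right-hand side of each reaction holds one uncharged molecule with a five-membered ring. The ring runs through N9, N2, C4, C5 and C6. Two bonds form, C4-C5 and N9-C6. No connection between atoms is gone: C4-N2 drops to a single bond and C5-C6 drops to a double bond. The changed group stands directly on an atom whose bonds change, on each side: on the left-hand side on C6 at the end of the triple bond, on the right-hand side on C6 in the ring, next to N9.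

Both reaction energies are defined alike: the difference between the separate, relaxed molecules of the two sides, with the left-hand side subtracted; the four numbers rest on the structures optimised at B3LYP-D3(BJ)/def2-SVP, on which the harmonic frequencies are computed at the same level; only the kind of energy changes; level and medium stay B3LYP-D3(BJ)/def2-SVP and the gas phase; two reaction energies within 1.0 kcal/mol of each other are too close to call; otherwise the more negative one is named as the lower; each free energy is that of ideal gases at 1 atm and 298.15 K; a product that is one molecule has less free motion than the two reactants had, and only the free energy counts that loss of entropy.

In electronic energy the reaction energy of the chloro member is -69.6 kcal/mol and that of the bromo member -65.0 kcal/mol: the chloro member is lower in reaction energy by 4.6 kcal/mol.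

In free energy the chloro member shows a reaction energy of -53.6 kcal/mol, the bromo member one of -49.4 kcal/mol; the two differ by 4.2 kcal/mol, with the chloro member the lower.

Subtracting the chloro member's reaction energy from the bromo member's gives the energy of a formal exchange: the bromo member's reaction forwards, the chloro member's backwards.

The shifts from electronic energy to free energy are +16.0 kcal/mol (the chloro member) and +15.6 kcal/mol (the bromo member); the difference between the two changes by 0.4 kcal/mol, from +4.6 kcal/mol to +4.2 kcal/mol.

For this class the count runs over 263 pairs, which draw on 257 reactions: a reaction energy shifts by 18.0 kcal/mol in the median, a difference by 0.5 kcal/mol (sizes only); eight in ten differences change by 1.0 kcal/mol at most; ranking is possible in electronic energy for 197 pairs: in free energy the ranking comes out the same in 194, opposite in none, too close to call in 3; this pair is one of the pairs counted for the class.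

Given a further pair from this class, take the difference in free energy to be its value in electronic energy: within 1.0 kcal/mol of that value eight times out of ten; in 194 of the 197 ranked pairs the lower member stays the same; for a single reaction energy the median shift is 18.0 kcal/mol: at least twice a difference's 0.5 kcal/mol; the 1.0 kcal/mol reflects how the differences scatter, not how accurate the harmonic treatment is.

The rule, applied to this pair, misses by 0.4 kcal/mol, within the 1.0 kcal/mol allowed; and the chloro member keeps the lower reaction energy from electronic energy to free energy.

How often such an estimate holds was counted on some computed cases of the class; for further cases it may hold less often.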